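The methoxyphenyl group stays the same on both sides, and its stereocentre keeps its drawn form. The benzene ring fused to the six-membered oxygen ring stays too. The metal keeps its ring ligand and both of its nitrogens, and an ethylene bridge still joins those nitrogens. Here is the step: `COc1ccc([C@H]2COc3ccccc3[C:5]2=[O:3])cc1.[RuH:1]1<-2<-3<-4<-5<-6(<-[NH2:4]CC[N]1S(=O)(=O)C)<-[cH]1[cH]6[c]2([cH]3[cH]4[c]51C)C(C)C>>COc1ccc([C@H]2COc3ccccc3[C@@H:5]2[OH:3])cc1.[Ru:1]1<-2<-3<-4<-5<-6(<-[cH]7[cH]6[c]5([cH]4[cH]2[c]37C(C)C)C)[N](S(=O)(=O)C)CC[NH:4]1`.

The source of both geometries and energies is the neural network potential OrbMol v2. I read the metal first. At the start Ru1 bears cymene and a mesylated ethylenediamine. Ru1 also carries H1, and N4 carries H4 beside another hydrogen. The other nitrogen bears the sulfonyl group and has no hydrogen. On the ketone, C5 sits in the oxygen ring, double-bonded to O3, next to the carbon with the methoxyphenyl group. I see a bonded pair on each partner: Ru1-N4 on the complex and C5-O3 on the ketone. The change drawn is a transfer of two hydrogens, one from ruthenium and one from nitrogen, to a carbonyl group. H1 and H4 are my moving atoms. As drawn, C5-H1 and O3-H4 form while Ru1-H1 and N4-H4 break. The drawing of the product gives C5 a fixed configuration.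

The drawing leaves several things open. Do the partners meet as one unit? How does the ketone lie against the complex? How far has each hydrogen travelled at the top? Do the hydrogens travel together, or does one go ahead? What does the climb cost, and where does the step finish?

I take these in order. The two drawn molecules lie together as a single complex at the start and at the end. In the arrangement computed, the aromatic ring on C5 faces the ring ligand of Ru1. No bond lengths are given for the start and the end, as too few were checked. I stay with the top of the path now, and I begin with H1. C5-H1 is 1.20 Å at the saddle point, and at the saddle point Ru1-H1 comes to 2.06 Å. The angle Ru1-H1-C5 is 146° at the transition state. Now I turn to H4. N4-H4 reads 1.14 Å in the transition structure, and O3-H4 is 1.38 Å in the transition structure. The angle N4-H4-O3 is 168° at the transition state. I check the bonded pairs as well. O3-C5 is 1.32 Å at the transition state, and Ru1-N4 is 2.10 Å in the transition structure. Now I put the hydrogens side by side. At the saddle point the hydride lies nearer to carbon than to the metal but still bridges both, and the proton is on the move. I follow the path onward. The path runs through to the alcohol, and it is less sure that no ion pair, with the hydride alone moved, lies on the way behind a saddle point of its own.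

The last question is the cost. OrbMol v2 was fitted to ωB97M-V/def2-TZVPD, and a small network trained at this level on like steps corrected its electronic energies. I set my zero first. The measure is gas-phase electronic energy, from the starting form. I read a climb of 15.5 kcal/mol to the saddle point. Only one starting conformer and arrangement of the partners was followed. I move on to the finish. The end lies 5.7 kcal/mol above the start. From there I read a return barrier of 9.8 kcal/mol. I add one last note to my page. Zero-point energy is left out of the electronic energies, while a hydrogen moves in this step.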